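What can be claimed before any calculation? Only what the drawing holds: `O(C)c1ccc(c(/[CH:9]=[CH:1]/C(=O)c2cc(Cl)c[nH]2)c1)OC.[CH:5]1C[CH:6]=[CH:7][CH:4]=1.FC(F)(F)c1cc(cc(c1)NC(=S)Nc1cc(C(F)(F)F)cc(C(F)(F)F)c1)C(F)(F)F>>c1(C(=O)[C@H:1]2[C@@H:9]([C@@H:6]3C[C@H:5]2[CH:4]=[CH:7]3)c2cc(OC)ccc2OC)[nH]cc(Cl)c1.C(F)(F)(c1cc(cc(C(F)(F)F)c1)NC(Nc1cc(cc(c1)C(F)(F)F)C(F)(F)F)=S)F`. C9 carries the dimethoxyphenyl ring, and C1 carries the carbonyl group, whose far side is a chlorinated pyrrole ring. In the cyclopentadiene, C5 and C6 are the two ring carbons beside the methylene group. The diaryl thiourea bears four trifluoromethyl groups and is drawn unchanged on both sides.

The drawing shows a Diels-Alder reaction of an unsaturated carbonyl compound with a thiourea beside it.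

Which bonds must change? C9-C6 and C1-C5 form. C9-C1, C6-C7 and C4-C5 each drop to a single bond, and C7-C4 becomes double.

What would one expect from the structures? The forecaster was shown the drawings, the changing bonds, the method and the questions, but no number. The forecaster reasoned that the ketone would polarise the alkene and make C9 the electrophilic end. It expected attack at C9 through C6 to outpace closure at C1. The forecaster reasoned that the dimethoxyphenyl ring would donate into the acceptor and reduce the electrophilicity of C9. It expected clear but not extreme unevenness, with C9-C6 the shorter forming bond at the saddle point and C1-C5 the longer. For the barrier, the forecaster assumed that the diene would sit against the enone in the reactants. It reasoned that the aryl group on C9 would cost conjugation and raise the barrier, while the thiourea and the acyl pyrrole acceptor should take some of that back. Behind both energies and geometries stands a neural network potential, OrbMol v2. The potential stands in for ωB97M-V/def2-TZVPD. A small network taught on similar steps at the potential's target DFT level corrected geometries and energies alike.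

How far apart do the reacting carbons stand at the transition state? The optimised structure has 2.05 Å for C9-C6 and 2.41 Å for C1-C5 in the transition structure. The forecast of 2.10 Å for C9-C6 was 0.05 Å too long. For the carbonyl side, the guess of 2.50 Å for C1-C5 ended up 0.09 Å too long. For scale, the calculation sets beside them C9-C6 at 1.57 Å at the path's end and C1-C5 at 1.58 Å at the path's product end.

Lengths need a second measure beside them, and here bond orders are of Wiberg's kind, taken from GFN2-xTB. The forming bonds show a C9-C6 bond order of 0.40 in the transition state and a C1-C5 bond order of 0.20. The alkene carbons have a C9-C1 bond order of 1.37. On the diene side, the computation returns a C6-C7 bond order of 1.41, a C7-C4 bond order of 1.39 and a C4-C5 bond order of 1.52.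

What is the barrier? For the energies, the measure is gas-phase electronic energy, from the starting minimum; in that minimum the molecules form one complex. The computed climb comes out as a 16.2 kcal/mol barrier. The blind guess of 15.0 kcal/mol for the barrier proved 1.2 kcal/mol too low. Only one starting arrangement and conformer of the partners was followed.

And where does the product lie? Next comes a reaction energy of -21.6 kcal/mol between the path's two minima, with the products still together as one complex. A hydrogen bond that is not drawn joins a hydrogen on nitrogen of the diaryl thiourea to a carbonyl oxygen at all three points. The carbonyl group on the alkene lies under the diene (endo), and the other approach is not told here.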